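`CC(=O)OC[C:8]1=[C:2](C(F)(F)F)[C@H:4]2CC[C@@H:6]1[C:1]2=[O:9]>>CC(=O)OC[C:8]1=[CH:6]CC[CH:4]=[C:2]1C(F)(F)F.[C-:1]#[O+:9]`

`O=C[C:8]1=[C:2](C(F)(F)F)[C@@H:4]2CC[C@H:6]1[C:1]2=[O:9]>>O=C[C:8]1=[CH:6]CC[CH:4]=[C:2]1C(F)(F)F.[C-:1]#[O+:9]`

One class holds both reactions shown: taken from left to right as drawn, either one is a cheletropic loss of carbon monoxide from a cyclic ketone to a diene.

The single change between the two structures is the group on C8: the acetoxymethyl member carries an acetoxymethyl group there, the formyl member a formyl group. On the left-hand side of each reaction stands a bridged bicyclic ketone. Its carbonyl carbon C1, double-bonded to O9, forms a one-atom bridge between C4 and C6, and a ring double bond joins C2 and C8. On the right-hand side stand two molecules: a six-membered ring with two carbon-carbon double bonds, and carbon monoxide. The bond changes are the same in both reactions. Two bonds break, C4-C1 and C6-C1, and that sets C1 and O9 free as carbon monoxide, in which C1-O9 rises to a triple bond. In the ring, C4-C2 rises to a double bond and C8-C6 rises to a double bond, while C2-C8 drops to a single bond. The changed group sits directly on C8, an atom whose bonds change, in both members and on both sides. On the left-hand side, C8 is double-bonded to C2 and singly bonded to C6, which holds C1. On the right-hand side, C8 is double-bonded to C6 and singly bonded to C2.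

Right-hand side less left-hand side, taken between the separate, relaxed molecules of the two sides: that is either member's reaction energy; a difference of 1.0 kcal/mol or less is too close to call; above that, the lower reaction energy is the more negative or less positive one; only the medium changes; the reaction energies stay electronic and at B3LYP-D3(BJ)/def2-SVP; structures are not part of the comparison: reactants and products are the gas-phase ones in both media.

The acetoxymethyl member's reaction energy in the gas phase amounts to 12.3 kcal/mol, the formyl member's to 10.2 kcal/mol; the two differ by 2.1 kcal/mol, with the formyl member the lower.

Taken in a conductor-like polarizable continuum model of toluene, the reaction energy is 12.8 kcal/mol in the acetoxymethyl member's case and 10.8 kcal/mol in the formyl member's; the two differ by 2.0 kcal/mol, with the formyl member the lower.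

The difference, the formyl member's reaction energy less the acetoxymethyl member's, is itself a reaction energy: that of a formal exchange, the formyl member's reaction run forwards and the acetoxymethyl member's run backwards.

Between the gas phase and the conductor-like model of toluene the shifts in reaction energy are +0.5 kcal/mol for the acetoxymethyl member, +0.6 kcal/mol for the formyl member; the difference was -2.1 kcal/mol and becomes -2.0 kcal/mol: a change of 0.1 kcal/mol.

The count for this class covers 320 pairs built from 264 reactions: the median sizes are 1.3 kcal/mol for the shift of a reaction energy and 0.2 kcal/mol for the change of a difference; in eight pairs out of ten the change stays at 0.4 kcal/mol or less; 192 pairs can be ranked in the gas phase, and in the conductor-like model of toluene the ranking is unchanged in 178, reversed in none and lost, as too close, in 14; this pair is part of that count.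

For a pair of the class that was not counted, the difference in the conductor-like model of toluene can be put equal to the one in the gas phase, a rule that is off by 0.4 kcal/mol or less eight times out of ten; the lower member stays the lower in 178 of 192 pairs that can be ranked; the 0.2 kcal/mol of a difference compares with 1.3 kcal/mol for a reaction energy on its own: at least double; whether the continuum model is right in itself, these counts do not say.

In this pair the difference changes by 0.1 kcal/mol, within the rule's 0.4 kcal/mol; the ranking is the same both times: the formyl member lies lower in the gas phase and in the conductor-like model of toluene.

How often such an estimate holds was counted on some computed cases of the class; for further cases it may hold less often.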